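Pair to keep straight, the ethyl member: `C[CH:3]=[N+:9]=[N-:5].CC[C:8]#[C:7]C>>CC[C:8]1=[C:7](C)[N:5]=[N:9][C@H:3]1C`. The methoxymethyl member: `C[CH:3]=[N+:9]=[N-:5].COC[C:8]#[C:7]C>>COC[C:8]1=[C:7](C)[N:5]=[N:9][C@H:3]1C`.

Taken from left to right as drawn, each of the two reactions is a 1,3-dipolar cycloaddition of a diazo compound to an alkyne.

Same in both: the left-hand side holds the diazo compound `C[CH:3]=[N+:9]=[N-:5]`, with C3 carrying a methyl and a hydrogen, N9 in the middle with the formal plus charge, and N5 at the end with the formal minus charge. Its partner is an alkyne, C8 triple-bonded to C7, with a methyl on C7: `C[C:7]#[C:8]CC` in the ethyl member, `C[C:7]#[C:8]COC` in the methoxymethyl member. The right-hand side is one molecule in each member, `CC[C:8]1=[C:7](C)[N:5]=[N:9][C@H:3]1C` and `COC[C:8]1=[C:7](C)[N:5]=[N:9][C@H:3]1C` respectively, with a ring of five atoms running C3, N9, N5, C7, C8. New on the right are two bonds, C3-C8 and N5-C7. No pair of bonded atoms is separated. C3-N9 drops to a single bond, and the triple bond C8-C7 is a double bond on the right. The formal charges on N9 and N5 are gone.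

The one change is the group on C8: ethyl in one member, methoxymethyl in the other. On each side it sits directly on C8, an atom whose bonds change: on the alkyne carbon at left, on the ring carbon at right, where C8 carries the new bond to C3. Both groups start with a methylene carbon on C8. The difference lies at the next atom out: a methyl carbon ends the ethyl group, and an oxygen bearing a methyl stands there in the methoxymethyl group.

At neither level is a structure relaxed again: reactants and products stand as optimised at B3LYP-D3(BJ)/def2-SVP; only the level changes; the reaction energies stay electronic and in the gas phase; one definition serves both members: right-hand side less left-hand side, taken between the separate, relaxed molecules of the two sides; lower means further towards the negative; at 1.0 kcal/mol or less apart, two reaction energies are too close to call.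

The ethyl member has a reaction energy of -52.8 kcal/mol at M06-2X/def2-TZVP, the methoxymethyl member one of -54.1 kcal/mol: the methoxymethyl member is lower in reaction energy by 1.3 kcal/mol.

At ωB97M-V/def2-TZVP the ethyl member shows a reaction energy of -58.2 kcal/mol, the methoxymethyl member one of -59.5 kcal/mol; the difference comes to 1.3 kcal/mol, and the lower value belongs to the methoxymethyl member.

The methoxymethyl member's reaction energy less the ethyl member's equals the energy of an exchange on paper, in which the methoxymethyl member's reaction runs forwards and the ethyl member's backwards.

Between M06-2X/def2-TZVP and ωB97M-V/def2-TZVP the shifts in reaction energy are -5.4 kcal/mol for the ethyl member, -5.4 kcal/mol for the methoxymethyl member: the difference stays at -1.3 kcal/mol, the same to the tenth.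

Within the class (566 counted pairs from 491 reactions), the median sizes are 5.2 kcal/mol for the shift of a reaction energy and 0.4 kcal/mol for the change of a difference; in eight pairs out of ten the change stays at 0.7 kcal/mol or less; 446 pairs can be ranked at M06-2X/def2-TZVP, and at ωB97M-V/def2-TZVP the ranking is unchanged in 436, reversed in none and lost, as too close, in 10; the pairs counted for the class include this pair.

If a further pair from the class is to be judged, the difference at M06-2X/def2-TZVP serves as the estimate at ωB97M-V/def2-TZVP, to within 0.7 kcal/mol eight times out of ten; of the 446 ranked pairs the ranking survives in 436; a difference changes by 0.4 kcal/mol in the median, a reaction energy on its own shifts by 5.2 kcal/mol: at least twice as much; whether either level is right in itself, these counts do not say.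

In this pair the difference is the same to the tenth at both settings, within the rule's 0.7 kcal/mol; and the methoxymethyl member keeps the lower reaction energy from M06-2X/def2-TZVP to ωB97M-V/def2-TZVP.

How often such an estimate holds was counted on some computed cases of the class; for further cases it may hold less often.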